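`C/[CH:1]=[CH:4]/[CH2:2][O:7]/[CH:8]=[CH:5]\c1cccnc1`

Six atoms carry every change in this step: C1, C4, C2, O7, C8 and C5, which at the saddle point form a ring of six atoms in a boat shape. In the reactant `C/[CH:1]=[CH:4]/[CH2:2][O:7]/[CH:8]=[CH:5]\c1cccnc1` they stand as an open chain. O7 links the methylene carbon C2 to the vinylic carbon C8; C2 is attached to C4, and C4 is doubly bonded to C1, which bears a methyl group; C8 is doubly bonded to C5, which bears the pyridyl ring. The chain ends are C1 and C5. In the product `C[C@@H:1]([CH:4]=[CH2:2])[C@@H:5](c1cccnc1)[CH:8]=[O:7]` these two ends are joined, and O7 belongs to an aldehyde group. Reading one structure against the other gives the bond changes. C5-C1 forms. O7-C2 breaks. C8-O7 rises to a double bond, and C2-C4 rises to a double bond. C5-C8 drops to a single bond, and C4-C1 drops to a single bond. C1 and C5 both become stereocentres, each with four different neighbours.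

The saddle point and the minima on both sides were optimised at B3LYP-D3(BJ)/def2-SVP in the gas phase; every other level enters as a single point on those structures. How high is the barrier, and how far does the number differ when the level is changed? An energy needs its convention: barriers are counted from the reactant at its lowest located minimum; unless something else is named they are given in electronic energy, in the gas phase, at B3LYP-D3(BJ)/def2-SVP.

The shifts come ahead of the barriers themselves. What does the dispersion term contribute at the level of the geometry? In the calculation, at B3LYP-D3(BJ)/def2-SVP, in electronic energy, the D3(BJ) dispersion term lowers the barrier, counted from the reactant at its lowest located minimum, by 5.8 kcal/mol. Next come the two levels with the triple-zeta basis set. For one of them, set against B3LYP-D3(BJ)/def2-SVP, ωB97X-D/def2-TZVP//B3LYP-D3(BJ)/def2-SVP raises the barrier, counted from the reactant at its lowest located minimum, by 6.6 kcal/mol, both in electronic energy in the gas phase. For the other, set against B3LYP-D3(BJ)/def2-SVP, ωB97M-V/def2-TZVP//B3LYP-D3(BJ)/def2-SVP raises the barrier, counted from the reactant at its lowest located minimum, by 7.3 kcal/mol, both in electronic energy in the gas phase.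

Which barriers stand behind these shifts? The level of the geometry yields a barrier in electronic energy above the reactant at its lowest located minimum at B3LYP-D3(BJ)/def2-SVP in the gas phase that comes to 26.9 kcal/mol. With the dispersion term left out, the computed result is a barrier in electronic energy above the reactant at its lowest located minimum at B3LYP/def2-SVP//B3LYP-D3(BJ)/def2-SVP in the gas phase that comes to 32.8 kcal/mol. The single points at the third level give a barrier in electronic energy above the reactant at its lowest located minimum at ωB97X-D/def2-TZVP//B3LYP-D3(BJ)/def2-SVP in the gas phase that comes to 33.5 kcal/mol. The fourth level returns a barrier in electronic energy above the reactant at its lowest located minimum at ωB97M-V/def2-TZVP//B3LYP-D3(BJ)/def2-SVP in the gas phase that comes to 34.3 kcal/mol.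

What of the energy between the two sides of the step? The optimised minima yield a reaction energy of -10.0 kcal/mol in electronic energy between the separate, relaxed molecules of the two sides at B3LYP-D3(BJ)/def2-SVP in the gas phase. Leaving out the dispersion term leads to a reaction energy of -5.1 kcal/mol in electronic energy between the separate, relaxed molecules of the two sides at B3LYP/def2-SVP//B3LYP-D3(BJ)/def2-SVP in the gas phase. The third level has a reaction energy of -13.4 kcal/mol in electronic energy between the separate, relaxed molecules of the two sides at ωB97X-D/def2-TZVP//B3LYP-D3(BJ)/def2-SVP in the gas phase. The fourth level has a reaction energy of -13.7 kcal/mol in electronic energy between the separate, relaxed molecules of the two sides at ωB97M-V/def2-TZVP//B3LYP-D3(BJ)/def2-SVP in the gas phase.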